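`CC(C)(c1cccc(Cl)c1)[S@@H+:2][SiH2-:1]`

Three groups sit on the reacting sulfur S2 in `CC(C)(c1cccc(Cl)c1)[S@@H+:2][SiH2-:1]>>CC(C)(c1cccc(Cl)c1)[S:2][SiH3:1]`: the hydrogen H2, the silicon Si1, and a carbon that bears two methyl groups and a phenyl ring with a chlorine meta to that carbon. The step drawn here, read from left to right, is a shift of a hydrogen from sulfur to silicon in the Lewis adduct of a silylene with a single thiol molecule, the second half of the insertion into the S-H bond, computed in the gas phase. The reactant `CC(C)([SH+:2][SiH2-:1])c1cccc(Cl)c1` is drawn with a formal positive charge on S2 and a formal negative charge on Si1, and these two charges stand on directly bonded atoms. Si1 carries two hydrogens and has S2 as its one further neighbour. The S2-H2 bond breaks and the Si1-H2 bond forms, so H2 passes from S2 to the silicon bonded to it. The product `CC(C)([S:2][SiH3:1])c1cccc(Cl)c1` has no formal charges. S2 in it has two neighbours, Si1 and the carbon, and bears no hydrogen, while Si1 carries three hydrogens, the former H2 among them. The structures are the gas-phase ones throughout, and a solvent model is laid on them in single-point calculations; a barrier is counted from the reactant at its lowest located minimum; all barriers rest on electronic energies from B3LYP-D3(BJ)/def2-SVP. This step's barrier is 17.5 kcal/mol in the gas phase and 19.4 kcal/mol in a conductor-like polarizable continuum model of toluene: the change of medium shifts the barrier by +1.9 kcal/mol. In the class as counted, 141 steps, the same change of medium shifts the barrier by +2.0 kcal/mol in the median, and by +1.5 kcal/mol to +2.4 kcal/mol in eight of ten; this step is one of the counted; it lies within that span. When a further step of the class is taken up, the class's rule gives that step's barrier in the conductor-like model of toluene as the one in the gas phase plus 2.0 kcal/mol; the margin on that is 0.5 kcal/mol (so far does the span reach from its median); the margin takes up the spread of the shift: how near a continuum model comes to a real solvent is another matter. This step's barrier by the rule is 17.5 kcal/mol plus 2.0 kcal/mol, which is 19.5 kcal/mol; the barrier computed in the conductor-like model of toluene is 19.4 kcal/mol, a distance of 0.1 kcal/mol, inside the margin; with nothing added the gap would be 1.9 kcal/mol.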